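`C=[C:7](N)[C:6](=[O:2])/[C:5](O)=[CH:1]\N`

Take the bonds C7-C1 and C6-C7: which one has to be made, and which one broken? You can read it off the reaction as drawn: `C=[C:7](N)[C:6](=[O:2])/[C:5](O)=[CH:1]\N>>C=[C:7](N)[C@H:1](N)[C:5](O)=[C:6]=[O:2]`. The steps of its class are taken from two public data sets and computed anew: those in which the same pattern of bonds between the same elements forms, breaks and changes in order.

Start on the left. What do you have in front of you? An open chain with a ketone at its centre: C6 carries O2 as its carbonyl oxygen and stands between C7 and C5. C7 carries an amino group and a methylene end, joined to it by a double bond. C5 carries a hydroxyl group and is doubly bonded to C1, and C1 carries one hydrogen and a second amino group. This molecule has no ring.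

Now to the opening question: C7-C1 is the bond that forms, and C6-C7 is the bond that breaks. Further bonds change in the same step. C6-C5 rises to a double bond. C5-C1 drops to a single bond. C6-O2 is drawn double on both sides of the arrow. Does any hydrogen shift? No: the hydrogen on C1 and the hydrogen of the hydroxyl group stay where they are drawn.

What happens at the saddle point? There, four of the five labelled atoms, C1, C5, C6 and C7, form a ring of four, and the C6-O2 bond lies outside it.

And what is new in the product? It is an open chain with a ketene unit, in which C6 has double bonds to C5 and O2. C1 now bears C7 and is a stereocentre, drawn with a defined configuration.

Geometries from B3LYP-D3(BJ)/def2-SVP; on them electronic energies in the gas phase, barriers from the minimum at the reactant end of the path. From B3LYP/def2-SVP to B3LYP-D3(BJ)/def2-SVP this step's barrier goes from 71.1 kcal/mol to 70.9 kcal/mol: by -0.2 kcal/mol. Over 808 steps of the class, computed alike, that change has a median of -0.4 kcal/mol; its middle eight tenths run from -1.4 kcal/mol to +0.4 kcal/mol: this step lies inside that span. A small median move, -0.4 kcal/mol: what counts on a next step of this class computed alike is the allowance, 1.0 kcal/mol around the barrier at B3LYP/def2-SVP with the median added: it held in eight of ten or more of these steps. This step's own sum, 70.7 kcal/mol, misses its barrier at B3LYP-D3(BJ)/def2-SVP by 0.2 kcal/mol: within the allowance; with nothing added the two barriers lie 0.2 kcal/mol apart; this step is one of the 808 steps counted.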